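`C[N+:2](=[CH2:1])[N-:9]C(=O)C(F)(F)F.C[CH:4]=[CH2:6]>>C[N:2]1[CH2:1][CH2:6][C@H:4](C)[N:9]1C(=O)C(F)(F)F`

`C[N+:2](=[CH2:1])[N-:9]C(=O)C(F)(F)F.N#CC[CH:4]=[CH2:6]>>C[N:2]1[CH2:1][CH2:6][C@@H:4](CC#N)[N:9]1C(=O)C(F)(F)F`

The two reactions drawn here belong to one class: read from left to right, each is a 1,3-dipolar cycloaddition of an azomethine imine to an alkene.

One change separates the two drawings, and it is the group on C4: the methyl member has a methyl group there, and the cyanomethyl member has a cyanomethyl group, a methylene carrying a cyano group. Everything else on the left-hand side is shared. The azomethine imine is the same molecule in both: C1 is a methylene end, double-bonded to N2; N2 carries a methyl group and the formal positive charge; N9 is bonded to N2 and carries the formal negative charge and a trifluoroacetyl group. The alkene partner is propene in the methyl member and allyl cyanide in the cyanomethyl member. In each, C6 is the terminal methylene and C4 is the alkene carbon bearing the substituent.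

Two bonds form in both reactions: C1-C6 and N9-C4. No bond breaks. C1-N2 drops to a single bond, and C6-C4 drops to a single bond. Note for later: the changed group sits directly on C4, an atom that gains a bond, with the cyano group one carbon further out along that group.

Each product is a neutral, saturated five-membered ring with two neighbouring nitrogens. Going round it: N2, C1, C6, C4, N9, and back to N2. The methyl group stays on N2 and the trifluoroacetyl group stays on N9.

At 1.0 kcal/mol or less a gap counts as too close to call; the two barriers have the same kind of zero: the separated molecules; one set of geometries, from the gas phase, serves both media; the numbers compared are electronic energies at B3LYP-D3(BJ)/def2-SVP.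

The barriers in the gas phase are 4.8 kcal/mol for the methyl member and 2.6 kcal/mol for the cyanomethyl member, a gap of 2.2 kcal/mol with the cyanomethyl member as the lower.

In a conductor-like polarizable continuum model of toluene the barrier is 6.1 kcal/mol for the methyl member and 5.0 kcal/mol for the cyanomethyl member: the cyanomethyl member has the lower barrier, by 1.1 kcal/mol.

The change from the gas phase to the conductor-like model of toluene moves the methyl member's barrier by +1.3 kcal/mol and the cyanomethyl member's by +2.4 kcal/mol: the gap (the cyanomethyl member's barrier less the methyl member's) goes from -2.2 kcal/mol to -1.1 kcal/mol and so moves by 1.1 kcal/mol.

Among 105 counted pairs that 134 reactions of the class form, a single barrier moves by a median of 2.2 kcal/mol, the gap of a pair by a median of 0.4 kcal/mol, signs left aside; eight of ten gaps stay within 0.7 kcal/mol; 79 of the pairs have a gap that is called in the gas phase: in the conductor-like model of toluene the order is kept in 76 of these, turned round in none and too close to call in 3; this pair is one of those counted.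

If a further pair of this class is in question, carry the gap over from the gas phase to the conductor-like model of toluene unchanged and allow 0.7 kcal/mol, which covers eight cases of ten; against a gap's 0.4 kcal/mol, a barrier's own median move is 2.2 kcal/mol: twice as much or more; the 0.7 kcal/mol comes from the spread of the gaps' moves and says nothing of the error of the continuum model.

Worked on this pair: a move of 1.1 kcal/mol, beyond the allowance of 0.7 kcal/mol; and the order stands: the lower barrier is the cyanomethyl member's in the gas phase and in the conductor-like model of toluene.

How often such an estimate holds was counted on some computed cases of the class; for further cases it may hold less often.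

Each member's transition state is the endo one; the exo paths are not compared here. On the same geometries the more reliable ωB97M-V/def2-TZVP gives gas-phase barriers of 11.4 kcal/mol for the methyl member and 10.5 kcal/mol for the cyanomethyl member. By those values the two barriers are too close to rank. In toluene, by the same solvent shifts as above, they become 12.7 kcal/mol for the methyl member and 12.9 kcal/mol for the cyanomethyl member, so there the two barriers are too close to rank.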